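Student: How high is the barrier of this step, and what can I carry from it to a further step of the same class?

Tutor: Start with what sits on the reacting atoms in the drawing: `CC(=O)/[CH:8]=[N+:1](\C)[CH2-:2].CO[CH:6]=[CH2:3]>>CO[C@H:6]1[CH2:2][N:1](C)[C@H:8](C(C)=O)[CH2:3]1`. As drawn, from left to right, this step is a 1,3-dipolar cycloaddition of an azomethine ylide to an alkene. At one end of the ylide, C8 carries one hydrogen and an acetyl group. At the other end, C2 is a methylene carbon with the formal negative charge. N1 joins these two ends and bears a methyl group and the formal positive charge. In the alkene, C6 carries one hydrogen and the methoxy group, and C3 is a methylene end. Two bonds form: C8-C3 joins the acetyl-bearing carbon of the ylide to the methylene end of the alkene, and C2-C6 joins the methylene end of the ylide to the methoxy-bearing carbon. C3-C6 and N1-C8 each drop to a single bond. The product is an uncharged five-membered ring of N1, C2, C6, C3 and C8, with stereocentres at C6 and C8 as drawn.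

A barrier is counted from the separated molecules; every barrier here is an electronic energy at B3LYP-D3(BJ)/def2-SVP; nothing was optimised in a solvent model: the gas-phase geometries are kept, and the energy in such a model is computed on them as they are. For this step the calculation gives a barrier of 5.5 kcal/mol in the gas phase and of 6.8 kcal/mol in a conductor-like polarizable continuum model of toluene: a change of +1.3 kcal/mol. With 112 steps of this class counted, this change of medium moves the barrier by +1.3 kcal/mol in the median; +1.0 kcal/mol to +1.9 kcal/mol covers eight of ten steps; this step belongs to those counted and lies within that span. For a further step that belongs to this class, its barrier in the gas phase plus 1.3 kcal/mol stands for the one in the conductor-like model of toluene, plus or minus 0.6 kcal/mol (so far does the span reach from its median); the margin speaks of the shift alone and leaves open whether the continuum model is right. For the step at hand, 5.5 kcal/mol plus 1.3 kcal/mol gives 6.8 kcal/mol, the very value computed in the conductor-like model of toluene, to the tenth; without the 1.3 kcal/mol of the rule the gap is 1.3 kcal/mol.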